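`Cl/[CH:9]=[CH:4]/[CH:1]=[CH2:8].CN(C)C(=O)[CH:5]=[CH2:7]`

Six carbon atoms form the ring in which the bonds change at the saddle point: C8, C1, C4 and C9 of the chlorodiene `Cl/[CH:9]=[CH:4]/[CH:1]=[CH2:8]`, and C5 and C7 of the acrylamide `CN(C)C(=O)[CH:5]=[CH2:7]`. The chlorine stands on C9, the dimethylamide group on C5. The arrangement is exo, with the diene s-cis.

What do the drawn structures demand? C8-C5 forms and C9-C7 forms, so a cyclohexene closes, `CN(C)C(=O)[C@H:5]1[CH2:8][CH:1]=[CH:4][C@H:9](Cl)[CH2:7]1`. C8-C1 drops to a single bond, and C4-C9 drops to a single bond. C5-C7 drops to a single bond as well. C1-C4 rises to a double bond.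

Where do the geometries come from? The saddle point and the minima on both sides were optimised at B3LYP-D3(BJ)/def2-SVP in the gas phase, and every other level named below is a single point on those geometries. For the energies one convention applies: unless something else is named, an energy here is an electronic energy at B3LYP-D3(BJ)/def2-SVP in the gas phase, and a barrier is counted from the separated molecules.

How high is the climb at the geometry's own level? The calculation gives a barrier in electronic energy above the separated molecules at B3LYP-D3(BJ)/def2-SVP in the gas phase that comes to 9.6 kcal/mol.

What does a change of level do to that number? The hybrid levels with the triple-zeta basis come next. According to the calculation, going from B3LYP-D3(BJ)/def2-SVP to M06-2X/def2-TZVP//B3LYP-D3(BJ)/def2-SVP, in electronic energy in the gas phase, raises the barrier, counted from the separated molecules, by 5.6 kcal/mol. For the next level, the calculation finds that going from B3LYP-D3(BJ)/def2-SVP to PBE0-D3(BJ)/def2-TZVP//B3LYP-D3(BJ)/def2-SVP, in electronic energy in the gas phase, raises the barrier, counted from the separated molecules, by 1.1 kcal/mol.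

And the range-separated levels? On the same geometries, going from B3LYP-D3(BJ)/def2-SVP to ωB97M-V/def2-SVP//B3LYP-D3(BJ)/def2-SVP, in electronic energy in the gas phase, raises the barrier, counted from the separated molecules, by 3.0 kcal/mol. With the other basis set under that name, going from B3LYP-D3(BJ)/def2-SVP to ωB97M-V/def2-TZVP//B3LYP-D3(BJ)/def2-SVP, in electronic energy in the gas phase, raises the barrier, counted from the separated molecules, by 6.4 kcal/mol. For the remaining level, going from B3LYP-D3(BJ)/def2-SVP to ωB97X-D/def2-TZVP//B3LYP-D3(BJ)/def2-SVP, in electronic energy in the gas phase, raises the barrier, counted from the separated molecules, by 8.0 kcal/mol.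

Where do the barriers themselves then stand? Taken through the same order of levels, the calculation finds that on the geometries optimised at B3LYP-D3(BJ)/def2-SVP, the saddle point's and those of the minima on both sides, the barrier in electronic energy above the separated molecules in the gas phase comes to 9.6 kcal/mol at B3LYP-D3(BJ)/def2-SVP, 15.2 kcal/mol at M06-2X/def2-TZVP, 10.7 kcal/mol at PBE0-D3(BJ)/def2-TZVP, 12.6 kcal/mol at ωB97M-V/def2-SVP, 16.1 kcal/mol at ωB97M-V/def2-TZVP and 17.6 kcal/mol at ωB97X-D/def2-TZVP.

What does the step give back once the ring is closed? At the geometry's own level the calculation gives a -50.4 kcal/mol reaction energy in electronic energy between the separate, relaxed molecules of the two sides at B3LYP-D3(BJ)/def2-SVP in the gas phase. The two hybrid levels give a -48.6 kcal/mol reaction energy in electronic energy between the separate, relaxed molecules of the two sides at M06-2X/def2-TZVP//B3LYP-D3(BJ)/def2-SVP in the gas phase and a -53.2 kcal/mol reaction energy in electronic energy between the separate, relaxed molecules of the two sides at PBE0-D3(BJ)/def2-TZVP//B3LYP-D3(BJ)/def2-SVP in the gas phase. Then come a -58.3 kcal/mol reaction energy in electronic energy between the separate, relaxed molecules of the two sides at ωB97M-V/def2-SVP//B3LYP-D3(BJ)/def2-SVP in the gas phase and a -50.7 kcal/mol reaction energy in electronic energy between the separate, relaxed molecules of the two sides at ωB97M-V/def2-TZVP//B3LYP-D3(BJ)/def2-SVP in the gas phase. The calculation closes the series with a -49.7 kcal/mol reaction energy in electronic energy between the separate, relaxed molecules of the two sides at ωB97X-D/def2-TZVP//B3LYP-D3(BJ)/def2-SVP in the gas phase.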